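`C[C:2](C)=[S+:1][O-:4].CO/[CH:9]=[CH:7]/C=O`

I start with what is drawn. C2 carries two methyl groups and a double bond to S1. S1 carries a formal plus, and O4 on it a formal minus. On the alkene, C9 carries a methoxy group. C7 carries an aldehyde group. The reaction as drawn is `C[C:2](C)=[S+:1][O-:4].CO/[CH:9]=[CH:7]/C=O>>CO[C@H:9]1[C:2](C)(C)[S:1][O:4][C@@H:7]1C=O`. As drawn, from left to right, this step is a 1,3-dipolar cycloaddition of a sulfine (a thiocarbonyl oxide) to an alkene. I read the bonds off next. C2-C9 and O4-C7 are the new bonds. C2-S1 drops to a single bond, and so does C9-C7. The product has a five-membered ring of C9, C2, S1, O4 and C7.

Next, the height of the climb. The forecaster reasoned that the methoxy group would push electron density toward C7. It reasoned that the aldehyde group would pull density away from C9. The forecaster thought that C2 would be the nucleophilic end of the dipole and that it would pair with an electrophilic C9. Such matched ends should keep the climb easy. Dispersion between the two partners should ease it further. The forecaster argued that trading two pi bonds for two sigma bonds would pay strongly. The weak sulfur-oxygen single bond, the ring and the lost conjugation should pay part of that back. The forecaster concluded that the step would be clearly downhill.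

Before any energy, I fix my terms. Unless something else is named, an energy here is an electronic energy at ωB97M-V/def2-TZVP on geometries from B3LYP-D3(BJ)/def2-SVP in the gas phase, and a barrier is counted from the separated molecules. The transition state computed for this step is the endo one. How high is the saddle point? The calculation finds a barrier in electronic energy above the separated molecules at ωB97M-V/def2-TZVP//B3LYP-D3(BJ)/def2-SVP in the gas phase that comes to 33.9 kcal/mol. The blind forecast of 16.0 kcal/mol for the barrier in electronic energy above the separated molecules at ωB97M-V/def2-TZVP//B3LYP-D3(BJ)/def2-SVP in the gas phase came out 17.9 kcal/mol too low.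

I go on from the bare electronic value. Zero-point energy comes in next. I now have a barrier in electronic energy with zero-point energy above the separated molecules at ωB97M-V/def2-TZVP//B3LYP-D3(BJ)/def2-SVP in the gas phase that comes to 34.9 kcal/mol. The enthalpy of activation is the heat that must go in at constant pressure to bring the starting molecules to the saddle point. For this step I write down a barrier in enthalpy above the separated molecules at ωB97M-V/def2-TZVP//B3LYP-D3(BJ)/def2-SVP in the gas phase that comes to 34.2 kcal/mol. Free energy is the next kind. I read a barrier in free energy (harmonic, 1 atm) above the separated molecules at ωB97M-V/def2-TZVP//B3LYP-D3(BJ)/def2-SVP in the gas phase that comes to 48.7 kcal/mol. Then I treat the low modes after Grimme. That brings a barrier in free energy (low modes after Grimme, 1 atm) above the separated molecules at ωB97M-V/def2-TZVP//B3LYP-D3(BJ)/def2-SVP in the gas phase that comes to 49.1 kcal/mol. The standard state is my last switch. The harmonic treatment gives a barrier in free energy (harmonic, 1 M) above the separated molecules at ωB97M-V/def2-TZVP//B3LYP-D3(BJ)/def2-SVP in the gas phase that comes to 46.8 kcal/mol. The low-mode treatment gives a barrier in free energy (low modes after Grimme, 1 M) above the separated molecules at ωB97M-V/def2-TZVP//B3LYP-D3(BJ)/def2-SVP in the gas phase that comes to 47.2 kcal/mol.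

So far I have counted from the separated molecules. A second zero remains. From there I get a barrier in electronic energy above the complex of the two partners at ωB97M-V/def2-TZVP//B3LYP-D3(BJ)/def2-SVP in the gas phase that comes to 41.4 kcal/mol. With low modes after Grimme I read a barrier in free energy (low modes after Grimme, 1 atm) above the complex of the two partners at ωB97M-V/def2-TZVP//B3LYP-D3(BJ)/def2-SVP in the gas phase that comes to 43.0 kcal/mol. How far apart do the two zeros lie? Counted from the complex of the two partners the barrier in electronic energy at B3LYP-D3(BJ)/def2-SVP in the gas phase is 11.3 kcal/mol higher than counted from the separated molecules. Keep basis-set superposition in mind: with a double-zeta basis, partners that sit close use each other's basis functions, so the complex and the saddle point both come out a few kcal/mol too low relative to the separated molecules.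

Now I turn to where the step leads. I write a reaction energy of -21.8 kcal/mol in electronic energy between the separate, relaxed molecules of the two sides at ωB97M-V/def2-TZVP//B3LYP-D3(BJ)/def2-SVP in the gas phase. The blind forecast of -29.0 kcal/mol for the reaction energy in electronic energy between the separate, relaxed molecules of the two sides at ωB97M-V/def2-TZVP//B3LYP-D3(BJ)/def2-SVP in the gas phase came out 7.2 kcal/mol too low. I note a reaction energy of -8.8 kcal/mol in electronic energy between the minima at the two ends of the path at ωB97M-V/def2-TZVP//B3LYP-D3(BJ)/def2-SVP in the gas phase. I also have a reaction energy of -10.9 kcal/mol in electronic energy between the minima at the two ends of the path at B3LYP-D3(BJ)/def2-SVP in the gas phase.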